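Start with what the drawing alone can vouch for, in the benzyl member `CO[C:6](=[CH2:5])[O:1][CH2:9][C:3]#[C:2]Cc1ccccc1>>CO[C:6]([CH2:5][C:2](Cc1ccccc1)=[C:3]=[CH2:9])=[O:1]` and in the propyl member's reactant `CCC[C:2]#[C:3][CH2:9][O:1][C:6](OC)=[CH2:5]`. C6 carries a methoxy group and O1, and it is double-bonded to the methylene C5. O1 leads through the methylene C9 to the alkyne C3 and C2. The one group that varies, benzyl or propyl, sits directly on C2, an atom that gains a bond. As drawn, C5-C2 forms and O1-C9 breaks. C6-O1 rises to a double bond, C5-C6 drops to a single bond, C2-C3 drops from a triple to a double bond, and C9-C3 gains double-bond character. Counting C5, C6, O1, C9, C3 and C2 gives a ring of six atoms.

What might a group on C2 do to the barrier, judged from these structures alone? The forecaster reasoned that a saturated carbon would keep the benzyl ring from conjugating with C2. It expected a weak inductive pull from benzyl, slightly withdrawing relative to a plain alkyl chain. The forecaster argued that this pull should make positive character at C2 very slightly less favourable in the benzyl member. The forecaster thought that through-space contact between the ring and the reacting fragment might offset part of this. The forecaster concluded that the propyl member would have the slightly lower barrier, with the two effectively the same.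

The setting, unless another is named: electronic energy, ωB97M-V/def2-TZVP//B3LYP-D3(BJ)/def2-SVP, the gas phase, with a barrier measured from the minimum at the reactant end of the path. On the ordering of the two members, the blind forecast that the two barriers would come out about the same does not hold: the barrier in electronic energy above the minimum at the reactant end of the path at ωB97M-V/def2-TZVP//B3LYP-D3(BJ)/def2-SVP in the gas phase for the benzyl member, 21.9 kcal/mol, is lower than that for the propyl member, 23.0 kcal/mol. The blind forecast of 0.4 kcal/mol for the gap between the two barriers in electronic energy above the minimum at the reactant end of the path at ωB97M-V/def2-TZVP//B3LYP-D3(BJ)/def2-SVP in the gas phase came out 0.7 kcal/mol too small.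

What, then, is the exact size of the gap? The barrier in electronic energy above the minimum at the reactant end of the path at ωB97M-V/def2-TZVP//B3LYP-D3(BJ)/def2-SVP in the gas phase of the propyl member lies 1.1 kcal/mol above that of the benzyl member.

A gap alone says nothing about the saddle points, so each must be inspected. What has to be known is how long C5-C2 and O1-C9 are in each member, and how far each bond has come. By bond order is meant the Wiberg bond order in the IAO basis, at B3LYP-D3(BJ)/def2-SVP. The two members are about the same in the C5-C2 distance, the O1-C9 distance, the share of its change in bond order that C5-C2 has made and the share of its change in bond order that O1-C9 has made, all at the transition state.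

Where on the path does each saddle point stand? The transition state is early in both members.

Where does the step end? The reaction energy in electronic energy between the minima at the two ends of the path at ωB97M-V/def2-TZVP//B3LYP-D3(BJ)/def2-SVP in the gas phase for the benzyl member, -41.1 kcal/mol, is lower than that for the propyl member, -39.8 kcal/mol.

One test remains for a sceptic: what do the energies at the level of the geometries say? The benzyl member comes to a barrier of 17.2 kcal/mol in electronic energy above the minimum at the reactant end of the path at B3LYP-D3(BJ)/def2-SVP in the gas phase for the benzyl member. The propyl member comes to a barrier of 18.5 kcal/mol in electronic energy above the minimum at the reactant end of the path at B3LYP-D3(BJ)/def2-SVP in the gas phase for the propyl member.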